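`O=[C:1]1[CH:4]=[C:8](Br)[C@@H:3]1F`

Which bonds have to be made and broken among C1, C3, C4 and C8 in `O=[C:1]1[CH:4]=[C:8](Br)[C@@H:3]1F>>O=[C:1]=[CH:4]/[C:8](Br)=[CH:3]/F`?

As drawn, from left to right, this step is an electrocyclic ring opening of a cyclobutenone to a vinylketene.

What is the reactant? It is a four-membered ring of C1, C4, C8 and C3. C1 is the carbonyl carbon, C4 carries one hydrogen, C8 carries the bromine, and C3, a stereocentre, carries the fluorine and one hydrogen.

What changes between these atoms? C1-C3 breaks, and the ring opens. C4-C8 drops to a single bond. C1-C4 rises to a double bond. C8-C3 rises to a double bond.

What is the product? It is an open chain that runs from the oxygen on C1 to the fluorine on C3. C1 ends with two double bonds, one to oxygen and one to C4.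

Every barrier is taken from the reactant at its lowest located minimum; the barriers told here are electronic energies, all at B3LYP-D3(BJ)/def2-SVP; the structures are the gas-phase ones throughout, and a solvent model is laid on them in single-point calculations.

The barrier of this step is 20.4 kcal/mol in the gas phase, 21.3 kcal/mol in a conductor-like polarizable continuum model of toluene: the change of medium shifts the barrier by +0.9 kcal/mol.

Across the 919 steps counted in this class, the same change of medium shifts the barrier by +0.8 kcal/mol in the median, and by +0.3 kcal/mol to +1.1 kcal/mol in eight of ten; this step is one of the counted; it lies within that span.

Where a further step of this class comes in, add 0.8 kcal/mol to the value in the gas phase, and the result estimates that step's barrier in the conductor-like model of toluene, plus or minus 0.5 kcal/mol, the farthest that the span runs from its median; the margin is as wide as the shift scatters in the class and says nothing of a model's accuracy; at 0.5 kcal/mol the margin is over half of the median's 0.8 kcal/mol: the rule says which way the barrier shifts rather than how far.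

Taking this step as the case, 20.4 kcal/mol plus 0.8 kcal/mol is 21.2 kcal/mol; the barrier computed in the conductor-like model of toluene is 21.3 kcal/mol, a distance of 0.1 kcal/mol, inside the margin; had nothing been added, 0.9 kcal/mol would lie between the two.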